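On seeing `[CH3:8][O:9][C:7](C)(C)[CH3:1]`, the forecaster thought of a fragmentation inside one molecule. The drawn structures say what must happen. The methyl carbon C1 is bonded to the quaternary carbon C7, and the C7-C1 bond breaks. H8 sits on the methoxy carbon C8, and the C8-H8 bond breaks. The C1-H8 bond forms, which gives methane, `C`. What remains is `[CH2-:8][O+:9]=[C:7](C)C`, drawn with a positive formal charge on O9 and a negative one on C8.

What would such a product mean for the place of the saddle point? The forecaster reasoned that a fragment with separated charges should lie high in energy. It reasoned that the transition state should therefore come late and should look like the products.

How high should the climb be? The forecaster argued that two strong bonds would have to be given up in one motion, and that the one new bond to hydrogen would repay only part of the cost. The forecaster thought that the methyl groups left on C7 could ease the cleavage at that carbon, and it thought that the methylene end would find support only in the neighbouring oxygen. The forecaster concluded that the barrier should exceed those of common pericyclic reactions.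

What should the geometry look like? The forecaster pictured the bond from C7 to the departing methyl group as largely gone at the saddle point. The new bond to H8 was expected to be advanced yet still stretched.

Now the calculation, starting with the carbon-carbon bond. The optimised reactant has a C7-C1 distance of 1.54 Å at the reactant end of the path, and the saddle point has a C7-C1 distance of 2.42 Å at the transition state. For this distance, the forecast of 2.30 Å for C7-C1 came out 0.12 Å too short, which counts as a hit.

Where does H8 stand between its two carbons? It starts from a C8-H8 distance of 1.11 Å at the reactant end of the path. The saddle point places it with a C8-H8 distance of 1.44 Å at the transition state and a C1-H8 distance of 1.37 Å. The forecast of 1.35 Å for C1-H8 came out 0.02 Å too short, which counts as a hit.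

How far have the bonds come? A word on terms: by bond order is meant the Wiberg bond order in the IAO basis, by charge the IAO charge, at B3LYP-D3(BJ)/def2-SVP. On that scale C7-C1 stands at 68% of its change in bond order at the transition state, and C1-H8 stands at 54% of its change in bond order. The other bond to hydrogen is next: C8-H8 stands at 53% of its change in bond order. Over all of them, the three forming and breaking bonds have made 58% of their change in bond order on average. As to where the saddle point lies on the path, the blind forecast that the transition state would be late does not hold: the transition state is central.

What moves in the imaginary mode? The structure has a single imaginary frequency of 1454i cm-1. In that mode C1-H8 makes up 53% of the stretching of the three forming and breaking bonds in the imaginary mode, and C8-H8 makes up 47% of the stretching of the three forming and breaking bonds in the imaginary mode.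

How high is the barrier? One convention applies: unless something else is named, an energy here is an electronic energy at ωB97M-V/def2-TZVP on geometries from B3LYP-D3(BJ)/def2-SVP in the gas phase, and a barrier is counted from the minimum at the reactant end of the path. The climb from the ether comes out as a 92.3 kcal/mol barrier in electronic energy above the minimum at the reactant end of the path at ωB97M-V/def2-TZVP//B3LYP-D3(BJ)/def2-SVP in the gas phase. Against this number, the blind forecast of 88.0 kcal/mol for the barrier in electronic energy above the minimum at the reactant end of the path at ωB97M-V/def2-TZVP//B3LYP-D3(BJ)/def2-SVP in the gas phase came out 4.3 kcal/mol too low.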